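Look first at what is drawn. You have the azomethine ylide `[CH2-:6]/[N+:3](C)=[CH:1]/[C:4](C)=O`, with an acetyl group on C1 and a bare methylene end at C6, and the alkyne `C[C:2]#[C:7]OC`, with a methoxy group on C7 and a methyl group on C2. Here is the reaction: `C/[N+:3]([CH2-:6])=[CH:1]\[C:4](C)=O.CO[C:7]#[C:2]C>>CO[C:7]1=[C:2](C)[CH2:6][N:3](C)[C@H:1]1[C:4](C)=O`. Two bonds form, C1-C7 and C6-C2. The product `COC1=C(C)CN(C)[C@H]1C(C)=O` holds a five-membered ring.

What is changed? Just the group on C7: the second member brings the alkyne `CC#CCC`, with an ethyl group in that place. So the varied group sits directly on an atom that takes a new bond.

What would you predict from that? The forecaster reasoned that an alkyne with an alkyl group on each end would resist bending toward the transition state. It expected the oxygen lone pair of the methoxy group to push electron density into the triple bond and raise its donor orbital. That push should also make the alkyne easier to bend. The forecaster judged the orbital match in the drawn orientation to be imperfect, but it judged the donor effect and the easier bending to weigh more. The forecaster concluded that the methoxy alkyne would have the lower barrier, and it guessed a size for the gap between the two.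

The setting, unless another is named: electronic energy, ωB97M-V/def2-TZVP//B3LYP-D3(BJ)/def2-SVP, the gas phase, with a barrier measured from the separated molecules. The blind forecast that the methoxy member would have the lower barrier holds: the barrier in electronic energy above the separated molecules at ωB97M-V/def2-TZVP//B3LYP-D3(BJ)/def2-SVP in the gas phase for the ethyl member, 7.5 kcal/mol, is higher than that for the methoxy member, 5.5 kcal/mol. On the size of the gap, the blind forecast of 3.0 kcal/mol for the gap by which the methoxy member would lie below the other, both barriers taken in electronic energy above the separated molecules at ωB97M-V/def2-TZVP//B3LYP-D3(BJ)/def2-SVP in the gas phase, came out 1.0 kcal/mol too large, which counts as a hit. Stated from the calculation alone, the barrier in electronic energy above the separated molecules at ωB97M-V/def2-TZVP//B3LYP-D3(BJ)/def2-SVP in the gas phase of the methoxy member lies 2.0 kcal/mol below that of the ethyl member.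

Now open up each transition state. The bond orders are of Wiberg's kind, in the IAO basis, at B3LYP-D3(BJ)/def2-SVP. Start at C7, the atom that carries the group: what has happened to C1-C7? The two members are about the same in the mean share of their change in bond order that the two forming bonds have made and the share of its change in bond order that C1-C7 has made, all at the transition state. Next, turn to the other new bond, C6-C2, at the carbon with the methyl group. The share of its change in bond order that C6-C2 has made at the transition state of the methoxy member, 22%, is smaller than that at the transition state of the ethyl member, 30%. How do the two new bonds stand against each other in the methoxy member? C6-C2 and C1-C7 are about equally far along at the transition state of the methoxy member. How evenly do they form in each member? The synchronicity at the transition state of the methoxy member, 1.00, is larger than that at the transition state of the ethyl member, 0.82. Where on the path do you find these saddle points? The transition state is early in both members.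

And where does the step end? The reaction energy in electronic energy between the separate, relaxed molecules of the two sides at ωB97M-V/def2-TZVP//B3LYP-D3(BJ)/def2-SVP in the gas phase for the ethyl member, -74.2 kcal/mol, is higher than that for the methoxy member, -83.1 kcal/mol. For a last comparison, the barrier in electronic energy above the separated molecules at B3LYP-D3(BJ)/def2-SVP in the gas phase for the ethyl member, 4.3 kcal/mol, is higher than that for the methoxy member, 2.6 kcal/mol.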